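The bond to be made in `COC(=O)[C:6](/[CH:5]=[N:2]/c1c(F)c(F)c(F)c(F)c1F)=[N+:8]=[N-:9]>>COC(=O)[c:6]1[cH:5][n:2](-c2c(F)c(F)c(F)c(F)c2F)[n:9][n:8]1` is N2-N9, between the imine nitrogen and the terminal nitrogen of the diazo group. As drawn, from left to right, this step is a ring closure of an alpha-diazoimine to a 1,2,3-triazole. The reactant is an open chain whose backbone runs N9, N8, C6, C5, N2. C6 is the carbon of the diazo group, with N8 as its central nitrogen and N9 as its terminal nitrogen; the formal positive charge stands on N8 and the formal negative charge on N9. C6 also carries the methyl ester group and is singly bonded to C5. C5 bears one hydrogen and is doubly bonded to N2, the imine nitrogen, which carries the pentafluorophenyl ring, a benzene ring with fluorine on all five of its remaining carbons. The product is a neutral molecule built on a five-membered ring with three nitrogens in a row and two carbons, a triazole. The formal charges of the diazo group are absent from its drawing. The new bond joins the two ends of the backbone, and N2 becomes a ring nitrogen with three bonds to its neighbours: C5, N9 and the carbon of the pentafluorophenyl ring. No atom pair bonded on the left is parted on the right. N8 and N9 carry no substituent in the ring. In one Kekulé form of the ring, N2-C5 and C6-N8 drop to single bonds and C5-C6 rises to a double bond. One set of geometries, optimised at B3LYP-D3(BJ)/def2-SVP, serves both levels; the energies are electronic, in the gas phase; each reaction energy is taken between the reactant and the product, each at its lowest located minimum. From M06-2X/def2-TZVP to ωB97M-V/def2-TZVP this step's reaction energy goes from -9.7 kcal/mol to -13.2 kcal/mol: the reaction energy shifts by -3.5 kcal/mol. For this class (92 counted steps), the shift has its median at -2.4 kcal/mol; -2.9 kcal/mol to -1.8 kcal/mol holds eight of ten; this step, one of those counted, lies under that span. As to a further step of the class, take 2.4 kcal/mol off the value at M06-2X/def2-TZVP, and the result estimates that step's reaction energy at ωB97M-V/def2-TZVP, allowing 0.6 kcal/mol, as far as that span reaches from the median; that margin is on the change of level alone. On this step: -9.7 kcal/mol less 2.4 kcal/mol gives -12.1 kcal/mol, where ωB97M-V/def2-TZVP gives -13.2 kcal/mol, 1.1 kcal/mol away, outside the margin.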